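The bonds at stake in `CCCc1ccc([N:5]2[CH2:9][C:7]2(C#N)C#N)cc1>>CCCc1ccc([N+:5](=[CH2:9])[C-:7](C#N)C#N)cc1` are C7-C9 and N5-C9. The step drawn here, read from left to right, is a ring opening of an aziridine to an azomethine ylide. The reactant is a single molecule built on a three-membered ring of N5, C7 and C9. N5 is the ring nitrogen, and its third substituent is a benzene ring, which carries a propyl group para to N5. C9 is a methylene carbon, bearing two hydrogens beside its two ring bonds. C7 bears two cyano groups beside its two ring bonds, and it has no hydrogen. The two ring carbons thus differ as drawn: one carries only hydrogen beyond the ring, the other only cyano groups. C7-C9 breaks. This is the edge of the ring that joins the two carbons, and the nitrogen stays bonded to each of them. N5-C9 rises to a double bond. The step involves one molecule, with no partner and with no atom gained or lost, so reactant and product are isomers. The benzene ring, the propyl group and both cyano groups stand unchanged on the two sides of the arrow. In the product an open chain of three atoms replaces the ring: C9 is a methylene end doubly bonded to N5, N5 bears a formal positive charge, and C7 bears a formal negative charge. The two formal charges cancel, and the product is neutral overall, as the reactant is. On geometries from B3LYP-D3(BJ)/def2-SVP throughout: electronic energies in the gas phase, with barriers from the reactant at its lowest located minimum. Between B3LYP-D3(BJ)/def2-SVP and B3LYP-D3(BJ)/def2-TZVP this step's barrier moves by +0.5 kcal/mol: from 24.2 kcal/mol to 24.7 kcal/mol. Among the 57 steps of its class computed alike the median move is +0.6 kcal/mol; between 0.0 kcal/mol and +0.6 kcal/mol lie eight of ten: this step lies inside that span. Add the class's median to a barrier at B3LYP-D3(BJ)/def2-SVP: in eight of ten or more of these steps the sum lay within 0.6 kcal/mol of the barrier at B3LYP-D3(BJ)/def2-TZVP; on a next step of the class allow for as much. For this step the sum is 24.8 kcal/mol and the barrier at B3LYP-D3(BJ)/def2-TZVP 24.7 kcal/mol: 0.1 kcal/mol apart, within the allowance. This step's barrier is better taken from ωB97M-V/def2-TZVP, which on the same geometries gives 32.2 kcal/mol.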